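The bonds to be made and broken carry their atom labels in `COC(=O)O[C@H]1C[C@H:9]2[CH:7]=[N:1][C@:2]1(C)[N:6]=[N:3]2>>COC(=O)O[C@H]1C[CH:9]=[CH:7][N:1]=[C:2]1C.[N:3]#[N:6]`. The step drawn here, read from left to right, is a retro-Diels-Alder loss of dinitrogen from the bicyclic adduct of an azine and an alkene.

Two bonds break: C2-N6 and N3-C9. No pair of atoms is newly joined. The reactant `COC(=O)O[C@H]1C[C@H:9]2[CH:7]=[N:1][C@:2]1(C)[N:6]=[N:3]2` is a cage of eight ring atoms with C2 and C9 as its bridgeheads. Three two-atom bridges run between them: N6 and N3, doubly bonded to each other; N1 and C7, also doubly bonded; and a saturated pair of carbons. At C2 sits a methyl group, and its neighbour in the saturated bridge carries the methyl carbonate group, joined through oxygen. C9 carries one hydrogen and the methylene end of that bridge. C7 carries one hydrogen, and N1 has no substituent.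

Two molecules stand on the product side. One is dinitrogen, `[N:3]#[N:6]`: N3 and N6 make up this molecule, and N6-N3 rises to a triple bond. The other, `COC(=O)O[C@H]1C[CH:9]=[CH:7][N:1]=[C:2]1C`, is a six-membered ring of five carbons and one nitrogen. In this ring C2-N1 rises to a double bond, C7-N1 drops to a single bond, and C9-C7 rises to a double bond. C2 and C9 are stereocentres in the reactant and are none in this ring.

Electronic energies in the gas phase are used throughout; one set of geometries, optimised at B3LYP-D3(BJ)/def2-SVP, serves both levels; by reaction energy is meant the difference between the separate, relaxed molecules of the two sides. The reaction energy of this step is -32.0 kcal/mol at B3LYP-D3(BJ)/def2-SVP, -34.2 kcal/mol at ωB97M-V/def2-TZVP; the shift is -2.2 kcal/mol. For this class (538 counted steps), shifts run from -3.6 kcal/mol to -2.4 kcal/mol in eight cases of ten, with a median of -3.1 kcal/mol; among those counted, this step lies over that span. On a further step of the class, take 3.1 kcal/mol off the value at B3LYP-D3(BJ)/def2-SVP, and the result estimates that step's reaction energy at ωB97M-V/def2-TZVP, give or take 0.7 kcal/mol, as far as that span reaches from the median; the margin tells how well the one level can stand in for the other in this class, not how accurate either is. On this step: -32.0 kcal/mol less 3.1 kcal/mol gives -35.1 kcal/mol; the value computed at ωB97M-V/def2-TZVP is -34.2 kcal/mol; the two values lie 0.9 kcal/mol apart, outside the margin.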